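`CC(N)[C:6](=[O:8])[CH:9](O)[OH:2]>>CC(N)[C:6]1([OH:2])[O:8][CH:9]1O` shows an alpha-amino ketone whose carbonyl carbon carries a geminal diol carbon as neighbour; the product is a three-membered ring of two carbons and one oxygen, with a hydroxyl group on each ring carbon. C6-O2 forms, C9-O8 forms and C9-O2 breaks, which amounts to the passage of one hydroxyl group from the diol carbon to the carbonyl carbon. The reacting atoms make up a ring of four atoms at the transition state.

Atom by atom, the IAO charge, at B3LYP-D3(BJ)/def2-SVP, in e at the reactant end of the path, then at the transition state, then at the product end: C6 0.33, 0.38, 0.35; O8 -0.39, -0.60, -0.45; C9 0.24, 0.24, 0.24; O2 -0.52, -0.56, -0.51. O8 is the carbonyl oxygen of the drawing and becomes the ring oxygen of the product; at the transition state O8 is more negative than at the reactant end of the path, by 0.21 e, and than at the product end, by 0.15 e. Summed without regard to sign, the charge on the labelled atoms is larger at the transition state than at either end of the path.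

Once more in the order reactant end of the path, transition state, product end, the bonds that change have these Wiberg orders (IAO basis, at B3LYP-D3(BJ)/def2-SVP): C6-O2 0.04, 0.60, 1.01; C9-O8 0.06, 0.22, 0.91; C9-O2 0.98, 0.31, 0.02; C6-O8 1.88, 1.36, 0.88. C9-O2 is the bond that holds the migrating hydroxyl group to the diol carbon, and C9-O8 is the bond that closes the three-membered ring; among the bonds that form or break the one furthest along at the transition state is C9-O2, which breaks, at 70% of its change in bond order; the one least far along is C9-O8, which forms, at 18%. The synchronicity at the transition state is 0.69: it is counted only over the bonds that form or break (C6-O2, C9-O8 and C9-O2), not over those that only change their order, and 1 would mean that all of them have gone through the same share of their change in bond order. O8 is bonded to C6 alone in the reactant as drawn and to both C6 and C9 in the product. The Wiberg orders of an atom's own changing bonds, summed at the reactant end of the path, then at the transition state, then at the product end: O8 (C9-O8 and C6-O8): 1.94, 1.58, 1.79, with its lowest value at the transition state. Where a labelled atom with two or more changing bonds is more negative at the transition state than at either end of the path, the sum of these bonds' orders is lowest at the transition state, by 0.10 or more against both ends, in 95 of every 100 such atoms in the steps computed for this set as this one was, neither lowest nor highest by that much in 5, and highest in 0; O8 belongs to the 95 with the lowest sum at the transition state. For this hydroxyl migration with closure of the ring at O8 the calculation gives a barrier of 63.5 kcal/mol in electronic energy above the minimum at the reactant end of the path at ωB97M-V/def2-TZVP//B3LYP-D3(BJ)/def2-SVP in the gas phase.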